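`O=[C:9]1[CH2:1][CH:8]=[CH:6][C@H:2](C2CCCC2)[O:7]1>>O=[C:9]=[O:7].C1CCC(/[CH:2]=[CH:6]/[CH:8]=[CH2:1])C1`

`CC(=O)[C@H:2]1[CH:6]=[CH:8][CH2:1][C:9](=O)[O:7]1>>CC(=O)/[CH:2]=[CH:6]/[CH:8]=[CH2:1].O=[C:9]=[O:7]`

Each of the two reactions drawn here, read from left to right, is a retro-hetero-Diels-Alder loss of carbon dioxide from a 3,6-dihydro-2-pyranone to a diene.

Both members start from the same kind of ring and give off the same small molecule. The ring is a cyclic ester of six atoms, five carbons and one oxygen. Going round it, the cyclopentyl member and the acetyl member read alike: C9 is the ester carbonyl carbon, bonded to the ring oxygen O7 and to the methylene carbon C1; C1 is joined to C8; C8 and C6 share the ring's double bond; C6 is joined to C2, and C2 is bonded to O7. Two bonds break, C1-C9 and C2-O7, and no new pair of atoms is joined. C1-C8, C6-C2 and O7-C9 each rise to a double bond, and C8-C6 drops to a single bond. The one group that is changed sits on C2, an atom that loses a bond in the reaction: a cyclopentyl group in the cyclopentyl member, and in the acetyl member an acetyl group attached through its carbonyl carbon. C9 leaves with O7 and its carbonyl oxygen as carbon dioxide. The other product is a diene running from the methylene end at C1 to C2, which still carries the changed group, with the double bond C6-C2 drawn trans.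

Two barriers that lie 1.0 kcal/mol or less apart count as too close to call; each structure is optimised at B3LYP-D3(BJ)/def2-SVP, and the harmonic frequencies are computed on it at the same level; the level and the medium stay the same throughout: B3LYP-D3(BJ)/def2-SVP, in the gas phase; the zero of both barriers is the reactant at its lowest located minimum; a free energy here means 298.15 K and an ideal gas at 1 atm for every molecule.

For the cyclopentyl member the barrier in electronic energy is 36.9 kcal/mol, for the acetyl member it is 37.6 kcal/mol, a gap of 0.7 kcal/mol: too close to call.

The cyclopentyl member's barrier stands at 33.6 kcal/mol and the acetyl member's at 36.8 kcal/mol in free energy; between the two lies a gap of 3.2 kcal/mol, the cyclopentyl member being the lower.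

The barriers move by -3.3 kcal/mol for the cyclopentyl member and by -0.8 kcal/mol for the acetyl member between electronic energy and free energy; the gap between the two, counted as the acetyl member's barrier less the cyclopentyl member's, changes from +0.7 kcal/mol to +3.2 kcal/mol, by 2.5 kcal/mol.

Among 387 counted pairs that 306 reactions of the class form, a barrier's move has a median size of 2.1 kcal/mol, a gap's move one of 0.5 kcal/mol, and eight of ten gaps move by no more than 1.1 kcal/mol; among the 267 pairs with a called gap in electronic energy the order is the same in free energy for 242, the other way round for 1 and too close to call for 24; this pair is among those counted.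

When a further pair of the class is taken up, take the gap in electronic energy as the estimate of the gap in free energy, usually to within 1.1 kcal/mol; a barrier by itself moves by 2.1 kcal/mol in the median, at least twice as far as a gap (0.5 kcal/mol); the 1.1 kcal/mol comes from the spread of the gaps' moves and says nothing of the error of the harmonic treatment.

With 2.5 kcal/mol, the move of this pair's gap lies beyond the allowance of 1.1 kcal/mol; the order of the two is too close to call in electronic energy and called in free energy, with the cyclopentyl member the lower.

How often such an estimate holds was counted on some computed cases of the class; for further cases it may hold less often.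

Outside that comparison, on the same geometries, the more reliable ωB97M-V/def2-TZVP gives electronic barriers of 42.5 kcal/mol for the cyclopentyl member and 44.8 kcal/mol for the acetyl member. By those values the cyclopentyl member has the lower barrier.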